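The forecaster could see the drawn structures, the bonds that change, the level, the medium and what was being asked. It could see no number of the calculation. The reaction it had before it is `CCOc1cccc[n:5]1.[CH2:4]1[O:3][O:1]1>>CCOc1cccc[n+:5]1[O-:3].[CH2:4]=[O:1]`.

As drawn, from left to right, this step is an oxidation of a pyridine at nitrogen to its N-oxide by a dioxirane.

Partner A is `CCOc1cccc[n:5]1`, which bears N5, and partner B is `[CH2:4]1[O:3][O:1]1`, which bears O1, O3 and C4. The ethoxy group of partner A stands on the ring carbon next to N5. Partner B is a three-membered ring. Its ring atoms are C4, O3 and O1. Read off the drawing, N5-O3 forms, and O3-O1 and O3-C4 break. O1-C4 rises to a double bond. In the first product N5 bears a formal positive charge and O3 a formal negative one.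

What should happen when the two partners meet? The forecaster reasoned that N5 would attack O3 along the line of the O3-O1 bond. The forecaster thought that O3-O1 would stretch and break as N5-O3 formed. The forecaster judged that O3-C4 would let go mostly beyond the saddle point, once the carbonyl could form.

How high should the climb be? The forecaster reasoned that the ethoxy group would make N5 somewhat less basic and would raise the barrier slightly. The forecaster argued that the dioxirane would keep the barrier in check as a very electrophilic oxidant.

What should the saddle point look like? The forecaster expected a strongly exergonic transfer and inferred an early transition state. N5-O3 should still be long there, and O3-C4 should stay close to its length in the intact ring. The saddle point should resemble the reactants far more than the products.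

What connects the two ends of the path? The calculation locates a saddle point with a single imaginary frequency of 428i cm-1. N5-O3 makes up 54% of the stretching of the three forming and breaking bonds in the imaginary mode, O3-O1 makes up 38% of the stretching of the three forming and breaking bonds in the imaginary mode, and O3-C4 makes up 8% of the stretching of the three forming and breaking bonds in the imaginary mode. Along the path the bonds change in one stage.

Where do the atoms stand at that saddle point? Begin with the new bond. The path finishes with N5-O3 at 1.28 Å at the product end of the path. The saddle point itself has N5-O3 at 1.79 Å at the transition state; the forecast of 2.00 Å for N5-O3 was 0.21 Å too long.

The ring of partner B comes next. Its intact form has O3-C4 at 1.38 Å at the reactant end of the path. The saddle point has O3-C4 at 1.44 Å at the transition state, and the forecast of 1.42 Å for O3-C4 was 0.02 Å too short, which counts as a hit. The other ring bond starts with O3-O1 at 1.49 Å at the reactant end of the path, and the saddle point has O3-O1 at 1.93 Å at the transition state.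

How high is the climb to this geometry? Unless the sentence names something else, read every energy as free energy (low modes after Grimme, 1 M) at B3LYP-D3(BJ)/def2-SVP in the gas phase and every barrier as measured from the complex of the two partners. The same geometries carry a barrier of 19.4 kcal/mol at B3LYP/6-31G(d)//B3LYP-D3(BJ)/def2-SVP in the gas phase, in free energy (low modes after Grimme, 1 M), above the complex of the two partners. A second recalculation gives a barrier of 17.8 kcal/mol at B3LYP-D3(BJ)/def2-TZVP//B3LYP-D3(BJ)/def2-SVP in the gas phase, in free energy (low modes after Grimme, 1 M), above the complex of the two partners. A third gives a barrier of 29.4 kcal/mol at M06-2X/6-311+G(d,p)//B3LYP-D3(BJ)/def2-SVP in the gas phase, in free energy (low modes after Grimme, 1 M), above the complex of the two partners. The reference value is a barrier of 17.9 kcal/mol at B3LYP-D3(BJ)/def2-SVP in the gas phase, in free energy (low modes after Grimme, 1 M), above the complex of the two partners. The blind forecast of 12.0 kcal/mol for the barrier in free energy (low modes after Grimme, 1 M) above the complex of the two partners at B3LYP-D3(BJ)/def2-SVP in the gas phase was 5.9 kcal/mol too low.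

What does the step as a whole come to? The calculation arrives at a -28.3 kcal/mol reaction energy at B3LYP-D3(BJ)/def2-SVP in the gas phase, in free energy (low modes after Grimme, 1 M), between the minima at the two ends of the path.

Where does the charge go on the way up? By bond order is meant the Wiberg bond order in the IAO basis, by charge the IAO charge. Partner A has given up 0.45 e of charge at the transition state, and partner B has taken up 0.45 e of charge at the transition state. On the ring nitrogen the calculation shows N5 with a charge of -0.32 e at the reactant end of the path and N5 with a charge of -0.09 e at the transition state. The atom that stays with the carbon shows O1 with a charge of -0.23 e at the reactant end of the path and O1 with a charge of -0.47 e at the transition state. And which pairing of frontier orbitals has the smaller gap? The gap from the HOMO of partner B to the LUMO of partner A at B3LYP-D3(BJ)/def2-SVP, 6.9 eV, is larger than the gap from the HOMO of partner A to the LUMO of partner B at B3LYP-D3(BJ)/def2-SVP, 5.6 eV.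

How far has each bond come at the saddle point? The optimised structure has N5-O3 with a bond order of 0.50 at the transition state, O3-O1 with a bond order of 0.45 and O3-C4 with a bond order of 0.85. The bond that stays between the carbon and the oxygen shows O1-C4 with a bond order of 1.16. N5-O3 has covered 40% of the way to its product bond order. O3-O1 has covered 55% of the way to its product bond order. O3-C4 has covered 12% of the way to its product bond order. On average the three forming and breaking bonds stand at 36% of their change in bond order. The blind forecast that the transition state would be early holds: the transition state is early. On the same geometries the more reliable ωB97M-V/def2-TZVP gives this step a reaction energy of -20.9 kcal/mol in free energy.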